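Bonds to make and break in `N#CC/[CH:4]=[CH:9]\[CH2:3][O:6][C:2]#[N:7]>>N#CC[C@@H:4]([CH:9]=[CH2:3])[N:7]=[C:2]=[O:6]`: N7-C4 forms and O6-C3 breaks. The reactant is a cyanate: O6 is bonded to the methylene carbon C3 and to C2, and C2 is triple-bonded to N7. C3 is joined to C9, which is double-bonded to C4. C9 has one hydrogen; C4 has one hydrogen and a cyanomethyl group, a methylene carrying a cyano group. The reacting atoms N7, C2, O6, C3, C9 and C4 form a ring of six atoms at the transition state. In the same step, C3-C9 rises to a double bond, C9-C4 drops to a single bond, C2-O6 rises to a double bond, and N7-C2 goes from triple to double. The product is an isocyanate with N7 on C4, now a stereocentre with a vinyl group on it. Of this reaction's class 47 reactions are computed by us and summarised on a card (the numbers of one class's reactions, counted together); each is, as drawn, a [3,3]-sigmatropic rearrangement of an allylic cyanate or thiocyanate to an isocyanate or isothiocyanate; these reactions all start from an allyl cyanate. The card's members are told apart by the (Z) group on the end carbon of the allyl part of the cyanate; no other drawn feature differs among them. At ωB97M-V/def2-TZVP//B3LYP-D3(BJ)/def2-SVP in the gas phase, all energies are electronic; a barrier counts from the minimum at the reactant end of the path. The card's median barrier is 18.9 kcal/mol, and eight of ten of its barriers lie between 13.8 kcal/mol and 21.0 kcal/mol. On its own members, one left out at a time, the card's estimate errs by 1.7 kcal/mol on the mean and stays within two kcal/mol for 70% of them. This reaction's own estimate, made without it, is 18.9 kcal/mol. For this reaction the calculation gives a barrier of 19.8 kcal/mol. The range of eight in ten of the card's barriers has this one inside it. The estimate is 0.9 kcal/mol too low; this miss is smaller than the card's mean error, 1.7 kcal/mol. At the saddle point, N7-C4 measures 2.42 Å to 2.66 Å in eight of ten of the card's reactions, 2.52 Å by the card's estimate and 2.43 Å in the calculation; O6-C3 measures 2.02 Å to 2.08 Å in eight of ten of the card's reactions, 2.04 Å by the card's estimate and 2.01 Å in the calculation.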